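Which bonds have to be made and broken in `CN(C)C(=O)[C:11]1=[CH:9][CH2:4][CH2:1][CH:6]=[CH:8]1.Cl[C:5]#[CH:13]>>CN(C)C(=O)[c:11]1[cH:9][cH:4][cH:1][cH:6][cH:8]1.Cl[CH:5]=[CH2:13]`, and how high is the barrier of this step? The step drawn here, read from left to right, is a transfer of two hydrogens from a cyclohexadiene to an alkyne, drawn as one step. The bonds H4-C4 and C1-H1 break, and the bonds H4-C13 and H1-C5 form. The ring molecule is a cyclohexadiene with six carbons in its ring. C4 and C1 are its two saturated ring carbons, bonded directly to each other, and each bears two hydrogens: H4 and one other on C4, H1 and one other on C1. C4 has C9 as its other ring neighbour, and C1 has C6. The two ring double bonds are C11-C9 and C6-C8, and a single bond C8-C11 links them. C11 carries the dimethylamide group through its carbonyl carbon, while C9, C6 and C8 bear one hydrogen each. The partner is chloroacetylene, with a triple bond C13-C5, a chlorine on C5 and one hydrogen on C13. In the product, C13-C5 is a double bond: the molecule is chloroethene, with H1 and the chlorine on C5, and H4 and the original hydrogen on C13. The new ring is a benzene ring, in which C4 and C1 each bear one hydrogen. The two barriers are taken from the separated molecules; one level serves throughout, B3LYP-D3(BJ)/def2-SVP, for geometries and harmonic frequencies too; free energies are for ideal gases at 1 atm each, 298.15 K; in this class two molecules meet at the saddle point. Zero-point energy, thermal enthalpy and entropy all change on the way up; the first two changes, and minus the temperature times the third, make the electronic barrier a free energy of activation. The correction of +7.9 kcal/mol carries this step's electronic barrier, 21.4 kcal/mol, to the barrier in free energy, 29.3 kcal/mol. Two molecules become one unit at the saddle point, so free motion turns into vibration: the entropy term alone comes to +11.2 kcal/mol. Counted over 46 of the class's steps, the correction has a median of +7.6 kcal/mol; the middle four fifths reach from +7.1 kcal/mol to +9.1 kcal/mol; the step told here lies inside that range. For a further step of the class: its electronic barrier plus 7.6 kcal/mol, margin 1.5 kcal/mol: enough in at least four of five counted steps. Here: 21.4 kcal/mol plus 7.6 kcal/mol makes 29.0 kcal/mol, against 29.3 kcal/mol computed: 0.3 kcal/mol apart, inside the margin. On the same geometries the more reliable ωB97M-V/def2-TZVP gives this step an electronic barrier of 32.3 kcal/mol.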